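`CCC(=O)N1C[C:8](=[O+:2][O-:1])C1`

Two ring methylene groups sit on the reacting carbon, C8, in the step as drawn: `CCC(=O)N1C[C:8](=[O+:2][O-:1])C1>>CCC(=O)N1C[C:8]2(C1)[O:2][O:1]2`. The step drawn here, read from left to right, is a closure of a carbonyl oxide to a dioxirane. In the reactant, C8 belongs to a four-membered ring whose other members are those two methylene carbons and a nitrogen. That nitrogen, bonded to both methylene carbons, carries a propanoyl group as an amide. C8 bears no hydrogen. Outside the ring it has a double bond to O2, which carries the formal plus charge, and O2 is bonded to the terminal oxygen O1, which carries the formal minus charge. C8-O1 forms, and C8-O2 drops to a single bond. The new bond closes a three-membered ring of C8, O1 and O2, and both formal charges are gone. C8 now bears two single bonds to oxygen alongside its two ring carbons, and it is the one atom shared by the three-membered ring and the four-membered ring. One level throughout, B3LYP-D3(BJ)/def2-SVP, gas phase, geometries and harmonic frequencies included; in this class one molecule passes through the saddle point; each barrier is taken from the reactant at its lowest located minimum. No vibration is ever at rest; what all of them keep at absolute zero is the zero-point energy, and its change enters the barrier. -0.8 kcal/mol: that is the correction of this step, whose barrier is 20.2 kcal/mol in electronic energy and 19.4 kcal/mol with zero-point energy. Four in five corrections among 32 counted steps of this class fall between -1.4 kcal/mol and -0.7 kcal/mol; the median is -0.9 kcal/mol; the step told here lies inside that range. The class's lesson for a further step: electronic barrier less 0.9 kcal/mol for the barrier with zero-point energy; a margin of 0.5 kcal/mol covered at least four in five counted steps. Here: 19.3 kcal/mol with the median correction, 19.4 kcal/mol by the calculation: 0.1 kcal/mol apart, inside the margin.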